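In `O=c1o[cH:3][cH:4][cH:8][cH:5]1` the ring oxygen sits on C3 and the ring carbonyl carbon on C5, and in `CO[C:7](C)=[CH2:6]` C7 carries a methoxy group and a methyl group while C6 is a methylene end. The step as drawn is `O=c1o[cH:3][cH:4][cH:8][cH:5]1.CO[C:7](C)=[CH2:6]>>CO[C@:7]1(C)[C@H:5]2C(=O)O[C@H:3]([CH:4]=[CH:8]2)[CH2:6]1`. As drawn, from left to right, this step is a Diels-Alder reaction of a 2-pyrone with an alkene. The six-membered ring of the pyrone is drawn with double bonds C4-C3 and C5-C8 joined through C8-C4. C3 and C5 are the two ends of the diene, and C7-C6 is the double bond of the alkene. Two bonds form: C5-C7 joins the carbon next to the carbonyl to the methoxy-bearing carbon, and C3-C6 joins the carbon next to the ring oxygen to the methylene end. C4-C3, C5-C8 and C7-C6 each drop to a single bond, and C8-C4 rises to a double bond. New in the product `CO[C@@:7]1(C)[CH2:6][C@H:3]2[CH:4]=[CH:8][C@@H:5]1C(=O)O2` is a six-membered carbocycle through C3, C4, C8, C5, C7 and C6, spanned between C3 and C5 by the ester group as a bridge; C7 now bears the methoxy group, the methyl group, C5 and C6. Both barriers are electronic energies in the gas phase, counted from the separated molecules, on geometries from B3LYP-D3(BJ)/def2-SVP. +5.9 kcal/mol: by so much this step's barrier moves from B3LYP-D3(BJ)/def2-SVP, 16.4 kcal/mol, to ωB97M-V/def2-TZVP, 22.3 kcal/mol. The class's own record, 180 steps computed alike: a median move of +4.7 kcal/mol, eight of ten from +3.9 kcal/mol to +6.2 kcal/mol: this step lies inside that span. In eight of ten or more of these steps the class's median, added to the barrier at B3LYP-D3(BJ)/def2-SVP, gave the barrier at ωB97M-V/def2-TZVP to within 1.5 kcal/mol: on a next step of the class computed alike allow for that much. Left as it stands, this step's 16.4 kcal/mol at B3LYP-D3(BJ)/def2-SVP lies 5.9 kcal/mol from its barrier at ωB97M-V/def2-TZVP; once the median is added the distance is 1.2 kcal/mol (the sum: 21.1 kcal/mol): within the allowance. The 180 steps counted do not include this step.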